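What can be read off the drawings before any energy is asked for? The dipole `[CH:2]#[N+:3][NH-:9]` has a carbon end, C2, bearing a hydrogen atom, a central N3 with a formal positive charge, and a nitrogen end, N9, bearing a hydrogen atom and a formal negative charge. The alkene `[CH2:6]=[C:4](C)CC` carries an ethyl and a methyl group on C4, while C6 is a bare methylene end. C2-C4 forms and N9-C6 forms, and the product `CC[C@:4]1(C)[CH:2]=[N:3][NH:9][CH2:6]1` holds a carbon at C4 with four carbon neighbours. At the transition state the reacting atoms form a ring of five atoms.

How high should the climb be? The forecaster reasoned that this kind of dipole is very reactive and would need only a low barrier with a plain terminal alkene. It thought that the pairing drawn here is the mismatched one, with the carbon end of the dipole going to the substituted alkene carbon. The two alkyl groups around the new carbon-carbon bond should, in the forecaster's view, add something to the barrier. For the reaction energy the forecaster argued that two pi bonds are traded for two sigma bonds, so that a large release of energy was expected. It reasoned that the alkyl groups would change this release only slightly.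

Before a number means anything, its convention has to be known: energies are given in electronic energy at ωB97M-V/def2-TZVP//B3LYP-D3(BJ)/def2-SVP in the gas phase, unless something else is named, and a barrier is counted from the separated molecules. For this saddle point the calculation gives a barrier in electronic energy above the separated molecules at ωB97M-V/def2-TZVP//B3LYP-D3(BJ)/def2-SVP in the gas phase that comes to 11.6 kcal/mol. On the height of the climb, the blind forecast of 12.0 kcal/mol for the barrier in electronic energy above the separated molecules at ωB97M-V/def2-TZVP//B3LYP-D3(BJ)/def2-SVP in the gas phase was 0.4 kcal/mol too high, which counts as a hit. What lies on the product side? The ring closure comes with a reaction energy of -65.6 kcal/mol in electronic energy between the separate, relaxed molecules of the two sides at ωB97M-V/def2-TZVP//B3LYP-D3(BJ)/def2-SVP in the gas phase. The blind forecast of -55.0 kcal/mol for the reaction energy in electronic energy between the separate, relaxed molecules of the two sides at ωB97M-V/def2-TZVP//B3LYP-D3(BJ)/def2-SVP in the gas phase was 10.6 kcal/mol too high.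

From where else can the count start? The two partners form a complex ahead of the saddle point, and from there the computed result is a barrier in electronic energy above the complex of the two partners at ωB97M-V/def2-TZVP//B3LYP-D3(BJ)/def2-SVP in the gas phase that comes to 15.6 kcal/mol. At the level of the geometry itself, counted from the complex of the two partners the barrier in electronic energy at B3LYP-D3(BJ)/def2-SVP in the gas phase is 5.6 kcal/mol higher than counted from the separated molecules. One caution: in a basis of this size each partner borrows the other's basis functions once the two are close, which lowers the complex and the transition state by a few kcal/mol against the separated molecules (basis-set superposition).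

What does the same geometry yield at other levels? Set side by side, with the saddle point and the minima on both sides kept as optimised at B3LYP-D3(BJ)/def2-SVP, the barrier in electronic energy above the separated molecules in the gas phase comes to 8.2 kcal/mol at B3LYP-D3(BJ)/def2-SVP, 6.7 kcal/mol at B3LYP-D3(BJ)/6-31G(d), 10.5 kcal/mol at M06-2X/6-311+G(d,p), 9.3 kcal/mol at M06-2X/6-31G(d) and 11.6 kcal/mol at ωB97M-V/def2-TZVP. Against the geometry's own level, going from B3LYP-D3(BJ)/def2-SVP to B3LYP-D3(BJ)/6-31G(d)//B3LYP-D3(BJ)/def2-SVP, in electronic energy in the gas phase, lowers the barrier, counted from the separated molecules, by 1.6 kcal/mol. With the other functional, going from B3LYP-D3(BJ)/def2-SVP to M06-2X/6-31G(d)//B3LYP-D3(BJ)/def2-SVP, in electronic energy in the gas phase, raises the barrier, counted from the separated molecules, by 1.1 kcal/mol. In that functional's other basis, going from B3LYP-D3(BJ)/def2-SVP to M06-2X/6-311+G(d,p)//B3LYP-D3(BJ)/def2-SVP, in electronic energy in the gas phase, raises the barrier, counted from the separated molecules, by 2.2 kcal/mol.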